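Notes to self on the fragmentation of `[H]/N=[C:8](\N)[NH:5]/[N:9]=[C:2](/C)[NH2:1]`. Start with the ring: the reacting atoms H1, N1, C2, N9, N5 and C8 close a ring of six atoms at the transition state. With labels the reactant is `[H]/N=[C:8](\N)[NH:5]/[N:9]=[C:2](/C)[NH2:1]`.

What the drawing says. N1 is the amino nitrogen on C2 and it carries H1. C2 also bears the methyl group and is double-bonded to N9. N9 is joined to N5, and N5 is joined to C8, the carbon that also holds an imino and an amino nitrogen. Going round the ring, H1 ends up on C8.

The products are `[H]/[N:5]=[N:9]\[C:2](C)=[N:1]\[H]` and `[H]/N=[CH:8]\N`. For these to come out, C8-H1 forms, N1-H1 breaks and N5-C8 breaks. Inside the fragment that keeps the methyl group the double bonds shift: C2-N1 rises to a double bond, C2-N9 drops to a single bond, and N5-N9 rises to a double bond. So one bond forms, two break, and three change their order as drawn.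

Questions to carry along the path. Where do the atoms stand at the start of the stretch in which the bonds change, and what is the energy there? Does the carbon-nitrogen cleavage go along with the hydrogen transfer, or one after the other? Where on the stretch does the transition state lie? How high is the barrier?

Conventions, once each: by bond order is meant the Wiberg bond order in the IAO basis. Also, unless something else is named, an energy here is an electronic energy at B3LYP-D3(BJ)/def2-SVP in the gas phase, and a barrier is counted from the minimum at the reactant end of the path.

Near the reactant end the things to look at are the distance from H1 to C8 across the ring and the length of the link from N5 to C8. In the calculation, 1% into the stretch of the path in which the bonds change, the electronic energy at B3LYP-D3(BJ)/def2-SVP in the gas phase stands at 35.4 kcal/mol above the minimum at the reactant end of the path; C8-H1 is 2.05 Å long (bond order 0.03), N1-H1 is 1.01 Å long (0.88), N5-C8 is 1.71 Å long (0.88).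

Now the sequence of the cleavage and the transfer. On this, along the path N5-C8 changes before C8-H1. For the N-H bond the computed path says that along the path N1-H1 lags behind N5-C8.

Next, the place of the saddle point: the transition state lies at 51% of the stretch of the path in which the bonds change.

Then its height. The path's own top comes out as a barrier of 76.9 kcal/mol in electronic energy above the minimum at the reactant end of the path at B3LYP-D3(BJ)/def2-SVP in the gas phase. The single point on the same geometry gives a barrier of 81.6 kcal/mol in electronic energy above the minimum at the reactant end of the path at ωB97M-V/def2-TZVP//B3LYP-D3(BJ)/def2-SVP in the gas phase.

Finally the product end. What to check there: how long the link of H1 to C8 is, how long the distance from H1 to N1 is, and how wide the gap between N5 and C8 is. At that end, 98% into the stretch of the path in which the bonds change, the electronic energy at B3LYP-D3(BJ)/def2-SVP in the gas phase stands at 50.0 kcal/mol above the minimum at the reactant end of the path; C8-H1 is 1.10 Å long (bond order 0.85), N1-H1 is 1.88 Å long (0.06), N5-C8 is 2.67 Å long (0.01).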